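In the reaction `CC(C)C[N+:6](=[CH2:4])[CH-:8][CH:7]=[C:9](C)[CH3:3]>>CC(C)C[N:6]([CH3:4])/[CH:8]=[CH:7]\[C:9](C)=[CH2:3]`, two methyl groups sit on C9, one of them C3 with its hydrogen H3, and an isobutyl group sits on N6 beside the methylene carbon C4. As drawn, from left to right, this step is a [1,6] shift of hydrogen from a methyl group, cis to the dipole on the far carbon of the vinyl group, to the methylene end of a vinyl azomethine ylide, giving an N-methyl-1-aminodiene. The reactant is a vinyl azomethine ylide: N6 bears the formal positive charge and is double-bonded to C4, while C8 bears the formal negative charge and one hydrogen. C8 is joined to C7, which is double-bonded to C9, and the chain C3, C9, C7, C8, N6, C4 links the two carbons at its ends. The product is a neutral aminodiene, in which N6 is single-bonded to C4, to C8 and to the first carbon of the isobutyl group. H3 passes from C3 to C4: the bond H3-C4 forms and the bond H3-C3 breaks. C4 bears two hydrogens in the reactant and three in the product, where it is the methyl group on N6. C3 bears three hydrogens in the reactant and two in the product, where it is the methylene end of the diene. N6-C4 drops to a single bond. C7-C8 rises to a double bond, with N6 and C9 cis across it. C9-C7 drops to a single bond, and C3-C9 rises to a double bond. One set of geometries, optimised at B3LYP-D3(BJ)/def2-SVP, serves both levels; all energies are electronic energies in the gas phase; by reaction energy is meant the difference between the reactant and the product, each at its lowest located minimum. This step's reaction energy is -21.5 kcal/mol at M06-2X/def2-TZVP and -23.5 kcal/mol at ωB97M-V/def2-TZVP: the reaction energy shifts by -2.0 kcal/mol. Within the class, over 127 counted steps, the same change of level shifts the reaction energy by -1.7 kcal/mol in the median, by -2.6 kcal/mol to -1.0 kcal/mol in eight of ten; among those counted, this step lies inside that span. On a further step of the class, the estimate of the reaction energy at ωB97M-V/def2-TZVP is the value at M06-2X/def2-TZVP less 1.7 kcal/mol, usually to within 0.9 kcal/mol, that span's farthest reach from its median; the margin is on the shift between the two levels alone, not on how accurate either level is; 0.9 kcal/mol of margin on a median of 1.7 kcal/mol is more than half: what carries to a further step is the direction of the shift more than its size. On this step: -21.5 kcal/mol less 1.7 kcal/mol gives -23.2 kcal/mol, where ωB97M-V/def2-TZVP gives -23.5 kcal/mol; the difference, 0.3 kcal/mol, is inside the margin; taken over unchanged, the value at M06-2X/def2-TZVP would lie 2.0 kcal/mol from the one at ωB97M-V/def2-TZVP.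

How often such an estimate holds was counted on some computed cases of the class; for further cases it may hold less often.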